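Start with the groups that sit on the reacting atoms in `C/[CH:3]=[CH:6]/[CH:1]=[CH:2]/C#N.N#C[C:7]#[C:8]C#N>>C[C@@H:3]1[CH:6]=[CH:1][C@H:2](C#N)[C:8](C#N)=[C:7]1C#N`: a methyl group on C3, a cyano group on C2, and a cyano group on each of C7 and C8. As drawn, from left to right, this step is a Diels-Alder reaction with an alkyne as the dienophile.

What is the left-hand molecule? It is an open chain with two carbon-carbon double bonds, C3-C6 and C1-C2, joined through the single bond C6-C1. Its ends are C3 and C2, and each end carries one hydrogen beside its substituent. The inner atoms C6 and C1 carry hydrogen alone. And the second molecule? It is an alkyne with C7-C8 as its triple bond, and each of these two carbons bears a cyano group and no hydrogen.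

Which bonds have to change? Two bonds form: C3-C7 joins one end of the chain to one alkyne carbon, and C2-C8 joins the other end to the other alkyne carbon. Does it matter which alkyne carbon meets which end? You can see that it does not for the connectivity: both carbons bear the same group, so the two pairings give one constitution.

What becomes of the bonds already there? C3-C6 drops to a single bond, C1-C2 drops to a single bond, and C6-C1 rises to a double bond. C7-C8, a triple bond in the alkyne, is a double bond in the product.

What is new in the product, then? You now have a ring of six carbons, closed by C3-C7 and C2-C8, with C6-C1 and C7-C8 as its two double bonds. C3 bears its methyl group and one hydrogen, C2 its cyano group and one hydrogen, and both are drawn as stereocentres.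

The geometries come from B3LYP-D3(BJ)/def2-SVP; the barriers, electronic energies in the gas phase, count from the separated molecules. Between B3LYP/def2-SVP and B3LYP-D3(BJ)/def2-SVP this step's barrier moves by -10.8 kcal/mol: from 25.9 kcal/mol to 15.1 kcal/mol. In its class, 78 steps computed alike, the same change comes to -8.5 kcal/mol in the median and to between -9.8 kcal/mol and -7.3 kcal/mol in eight of ten: this step lies under the lower end of that span. For a next step of this class computed alike: add the class's median to the barrier at B3LYP/def2-SVP and allow for 1.3 kcal/mol: so near the sum came to the barrier at B3LYP-D3(BJ)/def2-SVP in eight of ten or more of these steps. On this step itself 25.9 kcal/mol with the median added gives 17.4 kcal/mol, 2.3 kcal/mol from the 15.1 kcal/mol at B3LYP-D3(BJ)/def2-SVP: outside that allowance.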